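A: Here is the drawn reaction: `O=c1c(coc2ccccc12)/C=C/[C:4](=O)/[CH:2]=[CH:8]/c1n(ccn1)C.[S-:3]CC(=O)OC>>C(=C\c1coc2c(c1=O)cccc2)/[C:4]([O-])=[CH:2]\[C@H:8](c1nccn1C)[S:3]CC(=O)OC`. On the left, the substrate has a central carbonyl carbon, C4, flanked by two vinyl arms. One arm runs through C2 to C8, which carries the methylimidazole ring. The other arm ends on a fused ring system with a ring oxygen and a carbonyl of its own. The thiolate has its charge on S3, and a methylene links S3 to the ester group.

B: Which bonds change?

A: C8-S3 forms. As drawn, C8-C2 becomes single, C2-C4 turns into a double bond and the double bond from C4 to its oxygen becomes single. The formal charge sits on S3 on the left and on the oxygen of C4 on the right. Read left to right, the step is a conjugate addition of a thiolate to an unsaturated carbonyl compound.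

B: What did someone working from the structures make of it?

A: The forecaster was given the structures, the bonds that change, the method and what was asked, and no number. It reasoned that in the gas phase the bare anion would be poorly stabilised. The forecaster mistakenly reasoned that the product charge would spread over the enolate oxygen, the second vinyl arm and the chromone ring; in fact that arm and ring are only cross-conjugated with the enolate, whose charge is shared between its oxygen and C2. It concluded that the transition state should be early.

B: What would give the step any barrier at all?

A: The forecaster argued that ion-dipole attraction would hold the thiolate against the substrate, and that some of this binding would be given up as the sulfur turned towards C8. The forecaster expected the methylimidazole ring on C8 to raise the barrier slightly, since that ring would lose some conjugation on addition. It thought the ester group would make the thiolate a somewhat weaker nucleophile.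

B: And the new bond?

A: The forecaster judged that an early transition state should keep C8-S3 clearly stretched beyond a finished sulfur-carbon bond.

B: Now the calculation. How high is the step?

A: From here on, the scale is gas-phase electronic energy, from the two partners' complex. OrbMol v2 (a neural network potential) supplied the coordinates and energies. The potential was built to copy ωB97M-V with def2-TZVPD. A small network taught on like steps at the potential's target DFT level corrected both geometries and energies. The calculation finds a barrier of 2.0 kcal/mol. The blind guess of 5.5 kcal/mol for the barrier ended up 3.5 kcal/mol too high. The barrier is counted from one conformer and arrangement of the partners, and a lower one may exist.

B: And the energy of the product?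

A: For the product side there is an energy change of -0.6 kcal/mol between the two end minima.

B: What does the saddle point look like?

A: GFN2-xTB yielded charges and Wiberg bond orders. The saddle point has C8-S3 with a bond order of 0.33 at the transition state, C8-C2 with a bond order of 1.49 and C2-C4 with a bond order of 1.21.

B: Where is the charge?

A: The thioglycolate thiolate has given up electron density at the transition state, and the substrate has taken up electron density at the transition state.

B: How long is the new bond?

A: The calculation sets C8-S3 at 1.92 Å in the path's last minimum beside C8-S3 measuring 2.46 Å at the saddle. The forecast of 2.50 Å for C8-S3 turned out 0.04 Å too long. One barrier of the step, forward or back, is near the error of the method. The saddle point lies below the separated partners.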